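In `COC(=O)[C@:2]12C[C@@](C)([N+](=O)[O-])[C@H:3]([CH:5]=[CH:8]1)[O:4][C:9]2=O>>COC(=O)[C:2]1=[CH:8][CH:5]=[CH:3][C@](C)([N+](=O)[O-])C1.O=[C:9]=[O:4]` two bonds have to break, C2-C9 and C3-O4. The step drawn here, read from left to right, is a retro-Diels-Alder loss of carbon dioxide from the bicyclic adduct of a 2-pyrone and an alkene. The reactant `COC(=O)[C@:2]12[CH:8]=[CH:5][C@H:3]([O:4][C:9]1=O)[C@](C)([N+](=O)[O-])C2` has C2 and C3 as its bridgehead carbons, linked by three bridges of two atoms each. One bridge is the carbon-carbon double bond between C5 and C8, with C8 attached to C2 and C5 attached to C3; C5 and C8 each bear one hydrogen. The second bridge is the lactone unit: the carbonyl carbon C9 is attached to C2, and the ring oxygen O4 joins C9 to C3. The third bridge runs from a methylene carbon on C2 to a quaternary carbon on C3, and that quaternary carbon carries a methyl group and a nitro group. C2 bears no hydrogen; its fourth substituent is the methyl ester group. C3 bears one hydrogen. Cleavage of C2-C9 and C3-O4 removes the lactone bridge as `O=[C:9]=[O:4]`, in which O4-C9 rises to a double bond. The remaining carbocycle is the cyclohexadiene `COC(=O)[C:2]1=[CH:8][CH:5]=[CH:3][C@](C)([N+](=O)[O-])C1`: C2-C8 rises to a double bond, C5-C3 rises to a double bond, and C8-C5 drops to a single bond. The ester group now stands on a doubly bonded C2, and the quaternary carbon on a doubly bonded C3. Counted from the reactant at its lowest located minimum: electronic energies, gas phase, geometries from B3LYP-D3(BJ)/def2-SVP throughout. The barrier of this step: 29.7 kcal/mol at B3LYP/def2-SVP; 29.2 kcal/mol at B3LYP-D3(BJ)/def2-SVP; the move, -0.5 kcal/mol. Its class, 244 steps computed alike, has a median of -0.3 kcal/mol for that change, with eight of ten from -0.7 kcal/mol to +0.2 kcal/mol: this step lies inside that span. The class's median move is small, -0.3 kcal/mol, so it is the allowance that counts; take the barrier at B3LYP/def2-SVP of a next step computed alike and add the median of its class; the barrier at B3LYP-D3(BJ)/def2-SVP should lie within 0.5 kcal/mol of that: of the steps counted, eight of ten or more bear that out. With nothing added this step's barriers at B3LYP/def2-SVP and at B3LYP-D3(BJ)/def2-SVP lie 0.5 kcal/mol apart; the sum with the median, 29.4 kcal/mol, is 0.2 kcal/mol off, within the allowance. This step is one of the 244 steps counted. B3LYP-D3(BJ)/def2-SVP puts this step's barrier too low: on the same geometries ωB97M-V/def2-TZVP gives 36.3 kcal/mol.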